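Note to self: substituents, then numbers. Reading the drawing from left to right: `FC(F)(F)[C:4](=[CH2:6])[CH-:7][N+:9]#[C:2]c1ccccc1Cl>>FC(F)(F)[C:4]1=[CH:7][N:9]=[C:2](c2ccccc2Cl)[CH2:6]1`. C2 carries a chlorophenyl ring, with the chlorine on the ring carbon next to the point of attachment. C2 is triply bonded to N9, which has a formal positive charge. On the other side of N9 stands C7, a carbon with one hydrogen and a formal negative charge. C7 is joined to C4, and C4 holds the trifluoromethyl group and a double bond to the methylene end, C6. So the two ends of the open chain are C2 and C6: the aryl group stands on one end, and the trifluoromethyl group stands on the atom next to the other.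

As drawn, from left to right, this step is a 1,5-electrocyclisation of a C-vinyl nitrile ylide.

C2-C6 is the one new bond. The product is a ring of five atoms. In the drawing, C7-C4 rises to a double bond, C4-C6 drops to a single bond, and C2-N9 is drawn triple on the left and double on the right.

How high is the saddle point on the way there? One saddle point carries several numbers, so which one is meant by "the barrier", and how does the figure move with the kind of energy?

Convention for these notes: energies are given in electronic energy at ωB97M-V/def2-TZVP//B3LYP-D3(BJ)/def2-SVP in the gas phase and a barrier is counted from the reactant at its lowest located minimum, unless something else is named. On that footing, the calculation places the saddle point at an 8.8 kcal/mol barrier at ωB97M-V/def2-TZVP//B3LYP-D3(BJ)/def2-SVP in the gas phase, in electronic energy, above the reactant at its lowest located minimum. Zero-point energy comes in next, giving an 8.5 kcal/mol barrier at ωB97M-V/def2-TZVP//B3LYP-D3(BJ)/def2-SVP in the gas phase, in electronic energy with zero-point energy, above the reactant at its lowest located minimum.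

Enthalpy is the next rung. The enthalpy of activation is the enthalpy difference between the saddle point and the reactant, meaning the electronic energy difference with the zero-point, thermal and pressure-volume terms included. For this step, the computed value is an 8.0 kcal/mol barrier at ωB97M-V/def2-TZVP//B3LYP-D3(BJ)/def2-SVP in the gas phase, in enthalpy, above the reactant at its lowest located minimum.

Free energy with every mode treated as harmonic comes to a 9.4 kcal/mol barrier at ωB97M-V/def2-TZVP//B3LYP-D3(BJ)/def2-SVP in the gas phase, in free energy (harmonic, 1 atm), above the reactant at its lowest located minimum. Treating the low modes after Grimme gives a 9.1 kcal/mol barrier at ωB97M-V/def2-TZVP//B3LYP-D3(BJ)/def2-SVP in the gas phase, in free energy (low modes after Grimme, 1 atm), above the reactant at its lowest located minimum.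

The standard state is the final switch. With the harmonic treatment, the step has a 9.4 kcal/mol barrier at ωB97M-V/def2-TZVP//B3LYP-D3(BJ)/def2-SVP in the gas phase, in free energy (harmonic, 1 M), above the reactant at its lowest located minimum. With the Grimme treatment, it has a 9.1 kcal/mol barrier at ωB97M-V/def2-TZVP//B3LYP-D3(BJ)/def2-SVP in the gas phase, in free energy (low modes after Grimme, 1 M), above the reactant at its lowest located minimum.

Now to where the step leads. The ring closure shows a -51.8 kcal/mol reaction energy at ωB97M-V/def2-TZVP//B3LYP-D3(BJ)/def2-SVP in the gas phase, in electronic energy, between the minima at the two ends of the path. The same closure shows a -43.3 kcal/mol reaction energy at B3LYP-D3(BJ)/def2-SVP in the gas phase, in electronic energy, between the minima at the two ends of the path.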